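The reaction as drawn is `COC(OC)[C:7]1=[C:6](C)[O:1][C:3](=[O:2])[C:5]1=[O:10]>>COC(OC)[C:7]([C:6](C)=[O:1])=[C:5]=[O:10].[C-:3]#[O+:2]`.

The step drawn here, read from left to right, is a loss of carbon monoxide from a furan-2,3-dione to an alpha-oxoketene.

Two bonds have to break, O1-C3 and C3-C5. No pair of atoms that stands apart in the reactant is joined in the products. The reactant `COC(OC)[C:7]1=[C:6](C)[O:1][C:3](=[O:2])[C:5]1=[O:10]` holds a five-membered ring of C7, C6, O1, C3 and C5, with O1 as its one ring oxygen. C3 is a carbonyl carbon, double-bonded to O2 and placed between O1 and C5. C5 is a ketone carbon, double-bonded to O10 and joined to C3 and C7. C6 and C7 share the ring double bond; C6 carries a methyl group, and C7 carries a dimethoxymethyl group. C3 and O2 leave as carbon monoxide, `[C-:3]#[O+:2]`, drawn with a triple bond between them and with formal charges of minus on C3 and plus on O2. The other product is the open chain `COC(OC)[C:7](=[C:5]=[O:10])[C:6](C)=[O:1]`. In it, O1-C6 rises to a double bond, giving a ketone with the methyl group on C6. C7-C6 drops to a single bond. C5-C7 rises to a double bond, and C5 is the ketene carbon, with double bonds to C7 and O10.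

Every barrier is taken from the reactant at its lowest located minimum; every barrier here is an electronic energy at B3LYP-D3(BJ)/def2-SVP; no structure was relaxed in a solvent model: each such model acts on the gas-phase geometries as they are. This step's barrier stands at 29.7 kcal/mol in the gas phase and at 32.9 kcal/mol in a conductor-like polarizable continuum model of acetonitrile; the shift with the change of medium is +3.2 kcal/mol. Looking at all 368 counted steps of this class, the median of the shifts is +3.1 kcal/mol, and +1.8 kcal/mol to +3.7 kcal/mol is the span of eight in ten; this step is one of the counted; it lies within that span. As for a further step of this class, to get the barrier in the conductor-like model of acetonitrile, add 3.1 kcal/mol to the one in the gas phase; the margin on that is 1.3 kcal/mol (so far does the span reach from its median); the margin is as wide as the shift scatters in the class and says nothing of a model's accuracy. With this step's own numbers the rule reads 29.7 kcal/mol plus 3.1 kcal/mol, or 32.8 kcal/mol, while the conductor-like model of acetonitrile gives 32.9 kcal/mol; the gap, 0.1 kcal/mol, lies inside the margin; the barrier in the gas phase, left as it is, lies 3.2 kcal/mol from the value computed in the conductor-like model of acetonitrile.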